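`C1CC1[N+:4](=[CH2:7])[O-:3].CO[C:1]#[CH:9]`

I start with the ring of reacting atoms at the saddle point: O3, N4, C7, C9 and C1, five atoms. Three of them come from `C1CC1[N+:4](=[CH2:7])[O-:3]`. There N4 carries the cyclopropyl group and a formal positive charge, O3 carries the formal negative charge, and C7 is a methylene end. The other two come from `CO[C:1]#[CH:9]`. There C1 carries the methoxy group and C9 carries a hydrogen.

Now the bonds. C7-C9 forms. O3-C1 forms. That joins the two molecules at both ends, so a ring closes. C7-N4 drops to a single bond. The triple bond C9-C1 becomes a double bond. I write the product as `CO[C:1]1=[CH:9][CH2:7][N:4](C2CC2)[O:3]1`. Its oxygen O3 sits next to the carbon with the methoxy group, and the formal charges are gone. Good. The step is fixed.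

What does this step cost, and what does it give back? I need a convention for the energies, and I set it down once: the level is B3LYP-D3(BJ)/def2-SVP in the gas phase and the energies are given in electronic energy, unless something else is named; a barrier is counted from the separated molecules. The saddle point and the minima on both sides were optimised there, and every other level is a single point on those structures.

At the geometry's own level the calculation finds a barrier of 6.4 kcal/mol in electronic energy above the separated molecules at B3LYP-D3(BJ)/def2-SVP in the gas phase. Beside it stands a -58.9 kcal/mol reaction energy in electronic energy between the separate, relaxed molecules of the two sides at B3LYP-D3(BJ)/def2-SVP in the gas phase.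

How does the number look at another level with the same basis set? I take that one next. The single points yield a barrier of 5.5 kcal/mol in electronic energy above the separated molecules at PBE0-D3(BJ)/def2-SVP//B3LYP-D3(BJ)/def2-SVP in the gas phase. Against the starting level, in electronic energy in the gas phase, the change from B3LYP-D3(BJ)/def2-SVP to PBE0-D3(BJ)/def2-SVP//B3LYP-D3(BJ)/def2-SVP moves the barrier, counted from the separated molecules, by 0.9 kcal/mol, which counts as about the same. For the two sides of the step I get a -66.7 kcal/mol reaction energy in electronic energy between the separate, relaxed molecules of the two sides at PBE0-D3(BJ)/def2-SVP//B3LYP-D3(BJ)/def2-SVP in the gas phase.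

One level is left, and it differs in its basis set as well. What does it say of the same saddle point? Here the result is a barrier of 12.7 kcal/mol in electronic energy above the separated molecules at M06-2X/def2-TZVP//B3LYP-D3(BJ)/def2-SVP in the gas phase. The two sides of the step are separated by a -57.8 kcal/mol reaction energy in electronic energy between the separate, relaxed molecules of the two sides at M06-2X/def2-TZVP//B3LYP-D3(BJ)/def2-SVP in the gas phase. As for the shift, in electronic energy in the gas phase, the change from B3LYP-D3(BJ)/def2-SVP to M06-2X/def2-TZVP//B3LYP-D3(BJ)/def2-SVP raises the barrier, counted from the separated molecules, by 6.3 kcal/mol.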